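Four bonds are at stake in `C1CC1[C@H:4]1[CH:1]=[N:7][CH2:5]1>>C1CC1/[CH:4]=[CH:1]/[N:7]=[CH2:5]`: C4-C5, C4-C1, N7-C5 and C1-N7. Read from the drawn structures, C4-C5 breaks, and no bond appears between atoms that were unbonded on the left. C4-C1 rises to a double bond, N7-C5 rises to a double bond, and C1-N7 drops to a single bond. The left side is a four-membered ring made of C4, C1, N7 and C5, with a cyclopropyl group on C4. The right side is an open chain: the cyclopropyl group still stands on C4, C4 stays joined to C1, C1 to N7, and C5 remains as a methylene end joined to N7 alone. As drawn, from left to right, this step is a four-electron ring opening of a 1-azetine.

The saddle point between these two structures, like the minima on both sides, was optimised at B3LYP-D3(BJ)/def2-SVP in the gas phase. Each other level named below is a single point on those geometries. Several questions stand open for this one case. How high is the saddle point at the level of the geometry? What barrier do the other levels give for the same saddle point? How large is the reaction energy at each of them? And how far does each barrier stand from the one at the geometry's own level, and in which direction?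

Unless something else is named, an energy here is an electronic energy at B3LYP-D3(BJ)/def2-SVP in the gas phase, and a barrier is counted from the reactant at its lowest located minimum. For the saddle point itself, the calculation arrives at a barrier in electronic energy above the reactant at its lowest located minimum at B3LYP-D3(BJ)/def2-SVP in the gas phase that comes to 30.4 kcal/mol. A change of basis set alone leads to a barrier in electronic energy above the reactant at its lowest located minimum at B3LYP-D3(BJ)/def2-TZVP//B3LYP-D3(BJ)/def2-SVP in the gas phase that comes to 29.0 kcal/mol. Another functional, with that same basis set, yields a barrier in electronic energy above the reactant at its lowest located minimum at M06-2X/def2-TZVP//B3LYP-D3(BJ)/def2-SVP in the gas phase that comes to 33.1 kcal/mol. A third functional, back on the basis set of the geometry, gives a barrier in electronic energy above the reactant at its lowest located minimum at ωB97X-D/def2-SVP//B3LYP-D3(BJ)/def2-SVP in the gas phase that comes to 35.8 kcal/mol.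

Now the reaction energies, in the same order of levels. The series opens with a -11.6 kcal/mol reaction energy in electronic energy between the separate, relaxed molecules of the two sides at B3LYP-D3(BJ)/def2-SVP in the gas phase. Next stands a -12.9 kcal/mol reaction energy in electronic energy between the separate, relaxed molecules of the two sides at B3LYP-D3(BJ)/def2-TZVP//B3LYP-D3(BJ)/def2-SVP in the gas phase. Then comes a -8.3 kcal/mol reaction energy in electronic energy between the separate, relaxed molecules of the two sides at M06-2X/def2-TZVP//B3LYP-D3(BJ)/def2-SVP in the gas phase. Closing the series is a -4.9 kcal/mol reaction energy in electronic energy between the separate, relaxed molecules of the two sides at ωB97X-D/def2-SVP//B3LYP-D3(BJ)/def2-SVP in the gas phase.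

What remains is the shift of each barrier against the geometry's own level, again in that order. For the change of basis set, going from B3LYP-D3(BJ)/def2-SVP to B3LYP-D3(BJ)/def2-TZVP//B3LYP-D3(BJ)/def2-SVP, in electronic energy in the gas phase, lowers the barrier, counted from the reactant at its lowest located minimum, by 1.5 kcal/mol. For the second functional on that basis set, going from B3LYP-D3(BJ)/def2-SVP to M06-2X/def2-TZVP//B3LYP-D3(BJ)/def2-SVP, in electronic energy in the gas phase, raises the barrier, counted from the reactant at its lowest located minimum, by 2.7 kcal/mol. Finally, for the third functional, going from B3LYP-D3(BJ)/def2-SVP to ωB97X-D/def2-SVP//B3LYP-D3(BJ)/def2-SVP, in electronic energy in the gas phase, raises the barrier, counted from the reactant at its lowest located minimum, by 5.4 kcal/mol.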